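A: We begin at the reactant end of the path, with every bond as drawn: `C/[C:9](=[CH:7]/[C:3](c1ccc([N+](=O)[O-])cc1)=[O:5])[O:2][CH:6]=O>>C[C:9](/[CH:7]=[C:3](/c1ccc([N+](=O)[O-])cc1)[O:5][CH:6]=O)=[O:2]`. On the left, C6 carries one hydrogen and a doubly bonded oxygen, and O2 links it to C9. C9 also bears the methyl group and is double-bonded to C7. C7 is joined to C3, and C3 carries the nitrophenyl ring and O5 as a carbonyl oxygen.

B: And on the right?

A: C6 now sits on O5, O2 is the carbonyl oxygen on C9, and the carbon-carbon double bond joins C3 to C7. The methyl group stays on C9 and the nitrophenyl ring stays on C3. Both sides hold the same atoms.

B: Name the bonds that have to change.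

A: O5-C6 forms and O2-C6 breaks. Along the chain, C9-O2 rises to a double bond, C7-C9 drops to a single bond, C3-C7 rises to a double bond, and O5-C3 drops to a single bond.

B: So C6 passes from O2 to O5, the two oxygens at opposite ends of that chain. What is this step, as drawn?

A: As drawn, from left to right, this step is a 1,5-shift of an acyl group between the two oxygens of an enol ester of a 1,3-dicarbonyl compound.

B: What do we count in along the path?

A: Barriers are counted from the minimum at the reactant end of the path; unless something else is named they are given in electronic energy, in the gas phase, at B3LYP-D3(BJ)/def2-SVP. Bond orders are Wiberg bond orders in the IAO basis.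

B: Watch C6, with its partners O2 and O5. Where do they stand at our opening point?

A: 3% into the stretch of the path in which the bonds change, the electronic energy at B3LYP-D3(BJ)/def2-SVP in the gas phase stands at 1.9 kcal/mol above the minimum at the reactant end of the path; O5-C6 is 2.33 Å long (bond order 0.07), O2-C6 is 1.40 Å long (0.94).

B: Where does the transition state lie?

A: The transition state lies at 53% of the stretch of the path in which the bonds change. Judged by how far the bond changes have come, the transition state is central. Along the whole route, the path has a single stage.

B: How high is it?

A: The climb comes out as a 10.6 kcal/mol barrier in electronic energy above the minimum at the reactant end of the path at B3LYP-D3(BJ)/def2-SVP in the gas phase. Beside it stands an 11.9 kcal/mol barrier in electronic energy above the minimum at the reactant end of the path at ωB97M-V/def2-TZVP//B3LYP-D3(BJ)/def2-SVP in the gas phase.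

B: Do O5-C6 and O2-C6 change together, or one after the other?

A: Along the path O5-C6 and O2-C6 change together.

B: At what point does each reach the midpoint of its change?

A: O5-C6 reaches half of its change at 52% of the stretch of the path in which the bonds change, and O2-C6 reaches half of its change at 54% of that stretch.

B: Go beyond the transition state and look at O5-C6 and O2-C6 again. Where do they stand at the next point?

A: 75% into the stretch of the path in which the bonds change, the electronic energy at B3LYP-D3(BJ)/def2-SVP in the gas phase stands at 6.2 kcal/mol above the minimum at the reactant end of the path; O5-C6 is 1.47 Å long (bond order 0.81), O2-C6 is 2.01 Å long (0.21). At 75% of that stretch the path is not yet at its end: the energy there lies 5.8 kcal/mol above the minimum at the product end of the path. The calculation gives a reaction energy of 0.4 kcal/mol in electronic energy between the minima at the two ends of the path at B3LYP-D3(BJ)/def2-SVP in the gas phase.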